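At the reactant end of the path, every bond stands as drawn on the left of the reaction `F[C:7]F.C[C:3](C)=[CH:1]C(=O)C(F)(F)F>>C[C:3]1(C)[C:7](F)(F)[C@@H:1]1C(=O)C(F)(F)F`. The step drawn here, read from left to right, is an addition of a singlet carbene to an alkene (cyclopropanation).

The carbene carbon C7 bears two fluorine atoms and is bonded to nothing else. In the alkene, C3 carries two methyl groups and is joined by a double bond to C1, which carries one hydrogen and a carbonyl group; the carbonyl carbon in turn bears a trifluoromethyl group. The two ends of the double bond thus carry different groups: two carbon substituents on C3, a hydrogen and a carbonyl carbon on C1. On the right of the arrow, C7 is bonded to both C3 and C1. Two bonds form, C7-C3 and C7-C1, and C3-C1 drops to a single bond. The drawn product holds a three-membered ring, with the two methyl groups on one ring carbon, the two fluorine atoms on the next and the carbonyl group on the third.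

Three matters remain open from the drawing alone: the place of the transition state, its height, and the order in which C7 takes up its two new bonds. Where on the path does the transition state lie? The transition state is reached at 33% of the stretch of the path in which the bonds change. Energies enter next, and energies are given in electronic energy at B3LYP-D3(BJ)/def2-SVP in the gas phase, unless something else is named, and a barrier is counted from the complex of the two partners. For the bonds, bond orders are Wiberg bond orders in the IAO basis.

The atoms to look at are C7, C3 and C1, and with them the distances from C7 to the two alkene carbons. 33% into the stretch of the path in which the bonds change, the electronic energy at B3LYP-D3(BJ)/def2-SVP in the gas phase stands at 6.3 kcal/mol above the complex of the two partners; C7-C3 is 2.06 Å long (bond order 0.36), C7-C1 is 2.52 Å long (0.26).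

How high is the transition state? The calculation gives a barrier of 6.3 kcal/mol in electronic energy above the complex of the two partners at B3LYP-D3(BJ)/def2-SVP in the gas phase. Beside it stands a barrier of 11.2 kcal/mol in electronic energy above the complex of the two partners at ωB97M-V/def2-TZVP//B3LYP-D3(BJ)/def2-SVP in the gas phase.

How far have the two forming bonds come at the transition state? Early or late is judged here by the bond orders: on average the two forming bonds have come 32% of their way at the transition state (early under 40%, late over 60%), which makes it early; the place on the way, in per cent of the stretch, is a second measure. In the calculation this transition state has the s-cis shape: the non-reacting carbonyl group on C1 has its oxygen on the same side of its bond to C1 as the double bond C3-C1. The path runs in one stage.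

Do C7-C3 and C7-C1 change together or one after the other? Along the path C7-C1 lags behind C7-C3. C7-C3 has made half of its change by 41% of the stretch of the path in which the bonds change, and C7-C1 has made half of its change by 56% of that stretch.

Then C7-C1 is the bond to look at. 97% into the stretch of the path in which the bonds change, the electronic energy at B3LYP-D3(BJ)/def2-SVP in the gas phase stands at 36.7 kcal/mol below the complex of the two partners; C7-C3 is 1.48 Å long (bond order 0.97), C7-C1 is 1.70 Å long (0.77). The point at 97% of that stretch is not the path's end: its energy stands 9.3 kcal/mol above the minimum at the product end of the path. The calculation assigns the step a -46.0 kcal/mol reaction energy in electronic energy between the minima at the two ends of the path at B3LYP-D3(BJ)/def2-SVP in the gas phase.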